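What do the four paths share? Each starts from the same two molecules, the diene `COC/[CH:3]=[CH:7]/[CH:5]=[CH2:1]` and its partner `O=C[C:9](Br)=[CH2:2]`. C3 carries the methoxymethyl group, C9 carries the bromine and the formyl group, and C1 and C2 are methylene ends. In every transition state the formyl group is s-cis to the C9-C2 double bond, and the reacting atoms form a ring of six atoms. In every path two new carbon-carbon bonds form, C5-C7 rises to a double bond, and C1-C5, C7-C3 and the old double bond between C9 and C2 each drop to a single bond.

What has to be known next is which carbons pair up. On the meta paths C1-C9 and C3-C2 form. On the ortho paths C1-C2 and C3-C9 form. Each pairing then goes by two names, endo and exo: exo meta gives `COC[C@@H:3]1[CH:7]=[CH:5][CH2:1][C@@:9](Br)(C=O)[CH2:2]1`, endo meta gives `COC[C@@H:3]1[CH:7]=[CH:5][CH2:1][C@:9](Br)(C=O)[CH2:2]1`, endo ortho gives `COC[C@H:3]1[CH:7]=[CH:5][CH2:1][CH2:2][C@@:9]1(Br)C=O`, and exo ortho gives `COC[C@@H:3]1[CH:7]=[CH:5][CH2:1][CH2:2][C@@:9]1(Br)C=O`.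

The drawings leave the real questions open. How far has each new bond come at each transition state? How high is each barrier? Do the two new bonds come evenly?

Progress needs a measure. By bond order is meant the Wiberg bond order in the IAO basis, at B3LYP-D3(BJ)/def2-SVP.

Take the exo meta path. C1-C9 has made 21% of its change in bond order at the transition state of the exo meta path, and C3-C2 has made 48% of its change in bond order. The endo meta path has the same pairing: C1-C9 has made 21% of its change in bond order at the transition state of the endo meta path, and C3-C2 has made 47% of its change in bond order. Now the other pairing. C1-C2 has made 48% of its change in bond order at the transition state of the endo ortho path, and C3-C9 has made 14% of its change in bond order. Its exo counterpart stands beside it: C1-C2 has made 46% of its change in bond order at the transition state of the exo ortho path, and C3-C9 has made 19% of its change in bond order.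

Bond orders give no height, and for that a common zero must be fixed. Unless something else is named, an energy here is an electronic energy at ωB97M-V/def2-TZVP on geometries from B3LYP-D3(BJ)/def2-SVP in the gas phase, and a barrier is counted from the separated molecules. Measured from those separated molecules, the four paths stand as follows, in rising order of the barrier in electronic energy above the separated molecules at ωB97M-V/def2-TZVP//B3LYP-D3(BJ)/def2-SVP in the gas phase: the endo ortho path, 13.6 kcal/mol; the endo meta path, 14.7 kcal/mol, and the exo ortho path, 15.1 kcal/mol, and the exo meta path, 15.3 kcal/mol, about the same. For the two endo paths, the endo ortho path is favoured over the endo meta path, of the paths computed, and the barrier in electronic energy above the separated molecules at ωB97M-V/def2-TZVP//B3LYP-D3(BJ)/def2-SVP in the gas phase of the endo ortho path lies 1.1 kcal/mol below that of the endo meta path. The two exo paths need the same comparison. The barrier in electronic energy above the separated molecules at ωB97M-V/def2-TZVP//B3LYP-D3(BJ)/def2-SVP in the gas phase of the endo ortho path lies 1.5 kcal/mol below that of the exo ortho path, and the barrier in electronic energy above the separated molecules at ωB97M-V/def2-TZVP//B3LYP-D3(BJ)/def2-SVP in the gas phase of the endo ortho path lies 1.7 kcal/mol below that of the exo meta path. The whole series shows a range of 1.7 kcal/mol between the lowest and the highest value of the barrier in electronic energy above the separated molecules at ωB97M-V/def2-TZVP//B3LYP-D3(BJ)/def2-SVP in the gas phase in the series.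

What sets these transition states apart? Start with evenness, in rising order of the synchronicity at the transition state: the endo ortho path, 0.44; the exo ortho path, 0.59, and the endo meta path, 0.62, and the exo meta path, 0.62, about the same. Which bond is in front on each path? On the meta pairing, C3-C2 is further along than C1-C9 at the transition state of the exo meta path, and C3-C2 is further along than C1-C9 at the transition state of the endo meta path. On the ortho pairing, at the transition state of the endo ortho path, C1-C2 is further along than C3-C9, and C1-C2 is further along than C3-C9 at the transition state of the exo ortho path.

And where does each transition state stand as a whole? The two forming bonds have made 35% of their change in bond order on average at the transition state of the exo meta path, and the two forming bonds have made 34% of their change in bond order on average at the transition state of the endo meta path. The two forming bonds have made 31% of their change in bond order on average at the transition state of the endo ortho path, and the two forming bonds have made 32% of their change in bond order on average at the transition state of the exo ortho path. In the calculation, the transition state is early in all four paths.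

What about the two ends of each reaction, the products against the starting molecules? In rising order of the reaction energy in electronic energy between the separate, relaxed molecules of the two sides at ωB97M-V/def2-TZVP//B3LYP-D3(BJ)/def2-SVP in the gas phase: the endo ortho path, -49.7 kcal/mol, and the exo ortho path, -49.5 kcal/mol, and the exo meta path, -49.4 kcal/mol, and the endo meta path, -49.2 kcal/mol, about the same.

A sceptic also asks how much hangs on the method. Beside the barriers above stand a barrier of 7.9 kcal/mol in electronic energy above the separated molecules at B3LYP-D3(BJ)/def2-SVP in the gas phase on the exo meta path and a barrier of 7.2 kcal/mol in electronic energy above the separated molecules at B3LYP-D3(BJ)/def2-SVP in the gas phase on the endo meta path. Then come a barrier of 4.4 kcal/mol in electronic energy above the separated molecules at B3LYP-D3(BJ)/def2-SVP in the gas phase on the endo ortho path and a barrier of 6.8 kcal/mol in electronic energy above the separated molecules at B3LYP-D3(BJ)/def2-SVP in the gas phase on the exo ortho path.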